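Start with what is drawn. The methyl member is `C[C:1]([CH:9]=[CH2:3])=[CH2:8].O=[N+]([O-])/[CH:5]=[CH:6]/C(F)(F)F>>C[C:1]1=[CH:9][CH2:3][C@@H:6](C(F)(F)F)[C@H:5]([N+](=O)[O-])[CH2:8]1`, and the fluoro member differs in one group: its diene is `[CH2:3]=[CH:9][C:1](=[CH2:8])F` where the methyl member has `[CH2:3]=[CH:9][C:1](=[CH2:8])C`. Both share the dienophile `O=[N+]([O-])/[CH:5]=[CH:6]/C(F)(F)F`, with the nitro group on C5 and the trifluoromethyl group on C6. The diene runs C3, C9, C1, C8, and the varied group sits on C1. Two bonds form, C3-C6 and C8-C5. C9-C1 rises to a double bond, while C3-C9, C1-C8 and C6-C5 each drop to a single bond. C1 takes on no new partner of its own. It is joined to C8, the diene end that must reach the nitro-bearing C5.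

The forecaster reasoned that the diene's filled orbital meets the dienophile's empty one here. It expected anything that puts electron density into the diene to bring the barrier down. The forecaster judged methyl to be a mild donor that would enlarge the coefficient at C8. Fluorine might donate a lone pair into C8, but the forecaster reasoned that its inductive pull would win and drain the whole diene. The forecaster argued that a fluorine lone pair would also repel the nitro oxygens near C1. The forecaster concluded that the methyl member would have the lower barrier. It guessed a size for that gap as well.

What follows is electronic energy at ωB97M-V/def2-TZVP on geometries from B3LYP-D3(BJ)/def2-SVP in the gas phase, with each barrier counted from the separated molecules, wherever nothing else is named. The blind forecast that the methyl member would have the lower barrier holds: the barrier in electronic energy above the separated molecules at ωB97M-V/def2-TZVP//B3LYP-D3(BJ)/def2-SVP in the gas phase for the fluoro member, 13.9 kcal/mol, is higher than that for the methyl member, 11.1 kcal/mol. As for the size of the gap, the blind forecast of 2.0 kcal/mol for the gap by which the methyl member would lie below the other, both barriers taken in electronic energy above the separated molecules at ωB97M-V/def2-TZVP//B3LYP-D3(BJ)/def2-SVP in the gas phase, came out 0.8 kcal/mol too small, which counts as a hit. Member against member, the barrier in electronic energy above the separated molecules at ωB97M-V/def2-TZVP//B3LYP-D3(BJ)/def2-SVP in the gas phase of the fluoro member lies 2.8 kcal/mol above that of the methyl member.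

Now the transition states, bond by bond. The varied group reaches C8 through C1, and the bond to ask about is C8-C5. The optimised structures have C8-C5 at 2.36 Å at the transition state of the methyl member and C8-C5 at 2.33 Å at the transition state of the fluoro member. Then C3-C6 at the other diene end, read against C8-C5 inside each member: C8-C5 at the transition state of the methyl member, 2.36 Å, is longer than C3-C6, 2.21 Å, and C3-C6 at the transition state of the fluoro member, 2.24 Å, is shorter than C8-C5, 2.33 Å.

The bond orders are of Wiberg's kind, in the IAO basis, at B3LYP-D3(BJ)/def2-SVP. Between the members, the two members are about the same in the C3-C6 distance and the mean share of their change in bond order that the two forming bonds have made, all at the transition state. How evenly do the two new bonds come along? The synchronicity at the transition state of the fluoro member, 0.90, is larger than that at the transition state of the methyl member, 0.83. The transition state is early in both members.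

Where does the step end? Each product is a ring of six atoms with C9-C1 as its double bond and the varied group still on C1. The reaction energy in electronic energy between the separate, relaxed molecules of the two sides at ωB97M-V/def2-TZVP//B3LYP-D3(BJ)/def2-SVP in the gas phase for the methyl member, -55.7 kcal/mol, is lower than that for the fluoro member, -53.7 kcal/mol.

Last comes a second pair of barriers: the barrier in electronic energy above the separated molecules at B3LYP-D3(BJ)/def2-SVP in the gas phase for the fluoro member, 6.4 kcal/mol, is higher than that for the methyl member, 2.9 kcal/mol.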